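The question is which bonds the step below makes and loses, and what margin goes with its computed energetics within its class. Drawn with its groups on the reacting atoms, the step is `C[C:9](C(F)F)=[CH2:5].O=[N+]([O-])c1cccc([C:1](=[O:6])[O:4][OH:7])c1>>C[C@:9]1(C(F)F)[CH2:5][O:7]1.O=[N+]([O-])c1cccc([C:1]([OH:6])=[O:4])c1`. As drawn, from left to right, this step is an epoxidation of an alkene by a peracid (the Prilezhaev reaction).

In the alkene `[CH2:5]=[C:9](C)C(F)F`, C9 bears a methyl group and a difluoromethyl group, and C5 is a methylene end joined to C9 by the double bond. The peracid `[O:6]=[C:1]([O:4][OH:7])c1cccc([N+](=O)[O-])c1` has a benzene ring with a nitro group meta to C1. C1 carries the doubly bonded O6 and the singly bonded O4; O4 is joined to O7, and O7 carries H7. Two molecules stand on the product side. The epoxide `C[C@]1(C(F)F)CO1` has a ring of three atoms, and the carboxylic acid `O=C(O)c1cccc([N+](=O)[O-])c1` is what remains of the peracid.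

O7 passes from O4 to the alkene carbons: the O7-O4 bond breaks, and C5-O7 and C9-O7 are new bonds that close the ring. C5-C9 drops to a single bond. H7 passes from O7 to O6: the O7-H7 bond breaks, and H7-O6 is a new bond. C1-O6 drops to a single bond, and O4-C1 rises to a double bond. In the epoxide, C9 bears four different groups: the methyl group, the difluoromethyl group, C5 and O7.

Reaction energies are differences between the separate, relaxed molecules of the two sides; electronic energies in the gas phase are used throughout; only the level of the energy changes: the geometries are those of B3LYP-D3(BJ)/def2-SVP. This step's reaction energy reads -50.5 kcal/mol at B3LYP-D3(BJ)/def2-SVP and -51.9 kcal/mol at ωB97M-V/def2-TZVP: the reaction energy shifts by -1.4 kcal/mol. Among the 503 steps counted for this class, the shift has its median at -2.0 kcal/mol; -2.8 kcal/mol to -1.4 kcal/mol holds eight of ten; this step is among those counted and lies at the upper end of that span. As to a further step of the class, the estimate of the reaction energy at ωB97M-V/def2-TZVP is the value at B3LYP-D3(BJ)/def2-SVP less 2.0 kcal/mol, allowing 0.8 kcal/mol, as far as that span reaches from the median; the margin tells how well the one level can stand in for the other in this class, not how accurate either is. Applied to this step, the rule turns -50.5 kcal/mol into -52.5 kcal/mol (less 2.0 kcal/mol), where ωB97M-V/def2-TZVP gives -51.9 kcal/mol; the difference, 0.6 kcal/mol, is inside the margin.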